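The question is which bonds change in `N#CC[CH2:6][C:5](=O)[N:2]=[N+:4]=[N-:8]>>N#CC[CH2:6][N:2]=[C:5]=O.[N:4]#[N:8]`, and how high the calculation puts the barrier of this step. The reactant `N#CC[CH2:6][C:5](=O)[N:2]=[N+:4]=[N-:8]` is an open chain. A cyano group stands at one end and an acyl azide at the other, in which the carbonyl carbon C5 bears the oxygen, the azide nitrogen N2 and the methylene carbon C6. C6 is bonded to C5 and to a second methylene, and that second methylene bears the cyano group. The azide is a chain of three nitrogens, N2, N4 and N8, drawn with a double bond N2-N4 and a double bond N4-N8, with a formal positive charge on N4 and a formal negative charge on N8. To the right of the arrow stand `N#CC[CH2:6][N:2]=[C:5]=O` and `[N:4]#[N:8]`. The step drawn here, read from left to right, is a Curtius rearrangement. Two bonds break in this step: C6-C5, which joined the methylene carbon to the carbonyl carbon, and N2-N4, which held the outer two azide nitrogens to the rest of the molecule. One bond forms, C6-N2, and the cyanoethyl chain passes from C5 to N2 with its two methylene units and its cyano group unaltered as drawn. No bond to hydrogen changes. N4 and N8 leave as dinitrogen, drawn with a triple bond N4-N8 and with neither formal charge. C5-N2 rises to a double bond. The new group in the product is an isocyanate: N2 now bears C6 and a double bond to C5, and C5 bears double bonds to N2 and to the oxygen. On geometries from B3LYP-D3(BJ)/def2-SVP throughout: electronic energies in the gas phase, with barriers from the reactant at its lowest located minimum. Between B3LYP-D3(BJ)/def2-SVP and ωB97M-V/def2-TZVP this step's barrier moves by -8.7 kcal/mol: from 37.0 kcal/mol to 28.3 kcal/mol. Among the 203 steps of its class computed alike the median move is -8.0 kcal/mol; between -9.1 kcal/mol and -7.2 kcal/mol lie eight of ten: this step lies inside that span. The barrier at B3LYP-D3(BJ)/def2-SVP with the class's median added came within 1.1 kcal/mol of the barrier at ωB97M-V/def2-TZVP in eight of ten or more of these steps: allow for as much on a next step of the class. On this step itself 37.0 kcal/mol with the median added gives 29.0 kcal/mol, 0.7 kcal/mol from the 28.3 kcal/mol at ωB97M-V/def2-TZVP: within that allowance.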